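I start with the drawing: `Br[C:8](=[CH2:4])[CH:5]=[O:1].CC(C)O[CH:3]=[C:7](C)C>>CC(C)O[C@@H:3]1[O:1][CH:5]=[C:8](Br)[CH2:4][C:7]1(C)C`. Bromine sits on C8, next to the aldehyde carbon C5 and its oxygen O1. C4 is a bare methylene end. On the other partner, C3 bears the isopropoxy oxygen and a hydrogen, and C7 bears two methyl groups.

As drawn, from left to right, this step is a hetero-Diels-Alder reaction of a heterodiene with an alkene.

I name the bonds. C4-C7 forms and O1-C3 forms. C8-C5 rises to a double bond. C4-C8 drops to a single bond, C5-O1 drops to a single bond, and C7-C3 drops to a single bond. The product as drawn holds a six-membered ring.

The forecaster reasoned that bromine and the carbonyl left the aldehyde partner poor in electrons. It reasoned that the isopropoxy oxygen and the two methyl groups made the other partner rich in electrons. The forecaster expected that match to give a barrier below that of an unactivated all-carbon case. It thought the new quaternary carbon at C7 should push the barrier up somewhat. The forecaster argued that this carbon and the lost conjugation of the oxygen-bearing double bond should also eat into the energy released. It concluded that two pi bonds going over into two sigma bonds should still run clearly downhill.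

Now I fix my terms. Unless the sentence names something else, read every energy as electronic energy at ωB97M-V/def2-TZVP on geometries from B3LYP-D3(BJ)/def2-SVP in the gas phase and every barrier as measured from the separated molecules. This step's numbers are for its exo transition state. The calculation gives a barrier that comes to 13.8 kcal/mol in electronic energy above the separated molecules at ωB97M-V/def2-TZVP//B3LYP-D3(BJ)/def2-SVP in the gas phase. The blind forecast of 16.0 kcal/mol for the barrier in electronic energy above the separated molecules at ωB97M-V/def2-TZVP//B3LYP-D3(BJ)/def2-SVP in the gas phase came out 2.2 kcal/mol too high.

The path also holds a complex of the two partners. That is a second zero for the same saddle point. From that zero I get a barrier that comes to 19.2 kcal/mol in electronic energy above the complex of the two partners at ωB97M-V/def2-TZVP//B3LYP-D3(BJ)/def2-SVP in the gas phase. Counted from the complex of the two partners the barrier in electronic energy at B3LYP-D3(BJ)/def2-SVP in the gas phase is 8.3 kcal/mol higher than counted from the separated molecules. The depth of the complex is no sharp number here: in a double-zeta basis close partners borrow each other's basis functions, and that lowers both the complex and the transition state by a few kcal/mol against the separated molecules.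

Next I keep the geometries and change the method. The barrier in electronic energy above the separated molecules in the gas phase, always with the saddle point and the minima on both sides as optimised at B3LYP-D3(BJ)/def2-SVP, comes to 6.4 kcal/mol at B3LYP-D3(BJ)/def2-SVP, 16.2 kcal/mol at B3LYP/6-31G(d), 5.0 kcal/mol at PBE0-D3(BJ)/def2-SVP and 13.8 kcal/mol at ωB97M-V/def2-TZVP. Then I take the shifts against the geometry's own method, one at a time. Set against B3LYP-D3(BJ)/def2-SVP, B3LYP/6-31G(d)//B3LYP-D3(BJ)/def2-SVP raises the barrier, counted from the separated molecules, by 9.8 kcal/mol; both barriers are in electronic energy in the gas phase. And the next one. Set against B3LYP-D3(BJ)/def2-SVP, PBE0-D3(BJ)/def2-SVP//B3LYP-D3(BJ)/def2-SVP lowers the barrier, counted from the separated molecules, by 1.4 kcal/mol; both barriers are in electronic energy in the gas phase.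

Last comes the medium. At B3LYP-D3(BJ)/def2-SVP, in electronic energy, a conductor-like polarizable continuum model of acetonitrile in place of the gas phase raises the barrier, counted from the separated molecules, by 1.7 kcal/mol. Now the second model for that same solvent. At B3LYP-D3(BJ)/def2-SVP, in electronic energy, the SMD (solvation model based on density) continuum model of acetonitrile in place of the gas phase raises the barrier, counted from the separated molecules, by 1.7 kcal/mol. I switch to the other solvent. At B3LYP-D3(BJ)/def2-SVP, in electronic energy, a conductor-like polarizable continuum model of toluene in place of the gas phase moves the barrier, counted from the separated molecules, by 0.9 kcal/mol: the two values count as about the same. And its second model. At B3LYP-D3(BJ)/def2-SVP, in electronic energy, the SMD (solvation model based on density) continuum model of toluene in place of the gas phase raises the barrier, counted from the separated molecules, by 1.3 kcal/mol.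

Where does the step lead? The step ends with a -38.0 kcal/mol reaction energy in electronic energy between the separate, relaxed molecules of the two sides at ωB97M-V/def2-TZVP//B3LYP-D3(BJ)/def2-SVP in the gas phase. The blind forecast of -24.0 kcal/mol for the reaction energy in electronic energy between the separate, relaxed molecules of the two sides at ωB97M-V/def2-TZVP//B3LYP-D3(BJ)/def2-SVP in the gas phase came out 14.0 kcal/mol too high. I also note a -32.6 kcal/mol reaction energy in electronic energy between the minima at the two ends of the path at ωB97M-V/def2-TZVP//B3LYP-D3(BJ)/def2-SVP in the gas phase. I add a -28.5 kcal/mol reaction energy in electronic energy between the minima at the two ends of the path at B3LYP-D3(BJ)/def2-SVP in the gas phase.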